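`C/[CH:8]=[CH:3]/[CH2:2][O:13][c:6]1[cH:9][cH:11][cH:4][cH:5][cH:1]1`

Six atoms carry the change, and they are worth tracing one by one: O13, C2, C3, C8, C9 and C6. In the reactant `C/[CH:8]=[CH:3]/[CH2:2][O:13][c:6]1[cH:9][cH:11][cH:4][cH:5][cH:1]1` five of the links among them already exist. O13 is bonded to C6 of the benzene ring and to the methylene carbon C2; C2 is bonded to C3; C3 is doubly bonded to C8, which bears the methyl group; and C9 is the ring carbon next to C6. What is absent is a link from C8 to C9.

In the product `C[C@@H:8]([CH:3]=[CH2:2])[C@@H:9]1[C:6](=[O:13])[CH:1]=[CH:5][CH:4]=[CH:11]1` that link is there. C9-C8 forms and O13-C2 breaks. C6-O13 rises to a double bond, as does C2-C3, while C3-C8 drops to a single bond. C9 now carries four single bonds, and the carbocycle is drawn as a dienone with localised double bonds. At the saddle point the six reacting atoms form a ring, and the calculation finds it as a chair.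

What has to be known before any height is quoted? Where the structures come from: the saddle point and the minima on both sides were optimised at B3LYP-D3(BJ)/def2-SVP in the gas phase, and the other levels are single points on those structures. A convention is needed too: what follows is electronic energy at B3LYP-D3(BJ)/def2-SVP in the gas phase wherever nothing else is named, with each barrier counted from the reactant at its lowest located minimum.

How high is the climb, and how does the answer depend on who is asked? The calculation gives this much: keeping the structures of the saddle point and of the minima on both sides as B3LYP-D3(BJ)/def2-SVP gave them, the barrier in electronic energy above the reactant at its lowest located minimum in the gas phase is 34.3 kcal/mol at B3LYP-D3(BJ)/def2-SVP, 40.1 kcal/mol at B3LYP/def2-SVP and 44.0 kcal/mol at M06-2X/def2-SVP.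

Is the dienone above or below the ether, and by what margin? At the geometry's own level the calculation gives a reaction energy in electronic energy between the separate, relaxed molecules of the two sides at B3LYP-D3(BJ)/def2-SVP in the gas phase that comes to 12.5 kcal/mol. Next comes a reaction energy in electronic energy between the separate, relaxed molecules of the two sides at B3LYP/def2-SVP//B3LYP-D3(BJ)/def2-SVP in the gas phase that comes to 16.4 kcal/mol. The third level yields a reaction energy in electronic energy between the separate, relaxed molecules of the two sides at M06-2X/def2-SVP//B3LYP-D3(BJ)/def2-SVP in the gas phase that comes to 14.5 kcal/mol.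

What remains to ask is the size of each move of the barrier against the geometry's own level. According to the calculation, in electronic energy in the gas phase, the change from B3LYP-D3(BJ)/def2-SVP to B3LYP/def2-SVP//B3LYP-D3(BJ)/def2-SVP raises the barrier, counted from the reactant at its lowest located minimum, by 5.8 kcal/mol. For the other level, in electronic energy in the gas phase, the change from B3LYP-D3(BJ)/def2-SVP to M06-2X/def2-SVP//B3LYP-D3(BJ)/def2-SVP raises the barrier, counted from the reactant at its lowest located minimum, by 9.7 kcal/mol.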